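I start with what the forecaster could see. It could see the structures, the bonds that change, the level and the medium. It could see no number of the calculation.

The step as drawn is this: `C[C@H:6]1[CH:8]=[C:1](C(=O)C(F)(F)F)[CH2:4][C:9](=O)[O:5]1>>C/[CH:6]=[CH:8]/[C:1](C(=O)C(F)(F)F)=[CH2:4].O=[C:9]=[O:5]`.

As drawn, from left to right, this step is a retro-hetero-Diels-Alder loss of carbon dioxide from a 3,6-dihydro-2-pyranone to a diene.

I read the structure before anything else. The ring of the reactant has six atoms. Going round it, I meet C9, O5, C6, C8, C1 and C4. C6 carries the methyl group. C1 carries the trifluoroacetyl group. Two bonds break: C4-C9 and C6-O5. C4-C1 rises to a double bond. C8-C6 rises to a double bond. O5-C9 rises to a double bond. C1-C8 drops to a single bond. Carbon dioxide leaves with C9 and O5.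

Now for the forecast. The forecaster reasoned that the two ring bonds would break in one event. It reasoned that the methyl group on C6 would stabilise positive character there. It thought the oxygen would take on carboxylate character as the bond lengthened. It concluded that C6-O5 would be the more broken bond. It reasoned, mistakenly, that the trifluoroacetyl group could accept negative character at C4; in fact the group sits on the middle carbon of the C4-C1-C8 allyl unit and is not conjugated with a charge at C4. On that mistaken premise it expected the group to keep C4-C9 from falling too far behind. It guessed a length for each bond, with C6-O5 the shorter of the two. It assumed that the loss of carbon dioxide would need vigorous heating. It reasoned that the ketone would bring the barrier down somewhat by stabilising a polarised transition state. It guessed one figure for that barrier. It pictured both ring bonds stretched and the new pi bonds partly formed. It concluded that the transition state would be central.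

I turn to the calculation and take the lengths one at a time. What happens to the carbon-carbon bond? The optimised structures have a C4-C9 distance of 1.52 Å at the reactant end of the path and a C4-C9 distance of 1.77 Å at the transition state. The forecast of 2.20 Å for C4-C9 was 0.43 Å too long.

And the carbon-oxygen bond? The path carries a C6-O5 distance of 1.43 Å at the reactant end of the path and a C6-O5 distance of 2.21 Å at the transition state. The forecast of 2.05 Å for C6-O5 was 0.16 Å too short.

I want a second gauge now. By bond order is meant the Wiberg bond order in the IAO basis, by charge the IAO charge, at B3LYP-D3(BJ)/def2-SVP. For the two breaking bonds I find a C4-C9 bond order of 0.60 at the transition state and a C6-O5 bond order of 0.26. What about the bonds that end as double bonds? They stand at a C4-C1 bond order of 1.26, a C8-C6 bond order of 1.43 and an O5-C9 bond order of 1.51. The bond that ends single shows a C1-C8 bond order of 1.40.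

How far has each breaking bond come? C4-C9 has made 37% of its change in bond order. C6-O5 has made 73% of its change in bond order. Along the path C6-O5 changes before C4-C9. Next comes a synchronicity of 0.68 at the transition state.

Where on the path does the saddle point sit? On average the two breaking bonds stand at 55% of their change in bond order at the transition state. The blind forecast that the transition state would be central holds: the transition state is central.

What does the motion over the pass look like? The calculation finds a single imaginary frequency of 499i cm-1. Of the stretching of the two breaking bonds in the imaginary mode, C4-C9 makes up 69%. The path has a single stage.

Energies are the last question. One convention comes in here. Barriers are counted from the minimum at the reactant end of the path; unless something else is named they are given in electronic energy, in the gas phase, at ωB97M-V/def2-TZVP//B3LYP-D3(BJ)/def2-SVP. Between the ends I get a reaction energy of 3.3 kcal/mol in electronic energy between the minima at the two ends of the path at ωB97M-V/def2-TZVP//B3LYP-D3(BJ)/def2-SVP in the gas phase.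

How high is the climb? On the geometries optimised at B3LYP-D3(BJ)/def2-SVP, the saddle point's and those of the minima on both sides, the barrier in electronic energy above the minimum at the reactant end of the path in the gas phase comes to 40.3 kcal/mol at B3LYP-D3(BJ)/def2-SVP, 38.1 kcal/mol at B3LYP-D3(BJ)/def2-TZVP, 48.4 kcal/mol at M06-2X/def2-TZVP, 44.9 kcal/mol at ωB97X-D/6-311+G(d,p) and 47.1 kcal/mol at ωB97M-V/def2-TZVP. The blind forecast of 38.0 kcal/mol for the barrier in electronic energy above the minimum at the reactant end of the path at ωB97M-V/def2-TZVP//B3LYP-D3(BJ)/def2-SVP in the gas phase was 9.1 kcal/mol too low.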